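`c1coc(C/[C:9](=[O+:1]/[O-:4])[CH2:6]c2ccco2)c1`

Two furan rings sit on this molecule, each hanging on its own methylene group, and both methylene groups are joined to C9. C9 also carries O1 by a double bond, and O1 carries O4, so the reacting end is a chain of three heavy atoms: C9, O1, O4. As drawn, O1 has the formal positive charge and O4 the formal negative charge. C6 is one of the two methylene carbons, the one with H6 on it, and it also bears a furan ring. The other methylene group and its furan ring take no part in the bonds that change as drawn. The step reads `c1coc(C/[C:9](=[O+:1]/[O-:4])[CH2:6]c2ccco2)c1>>c1coc(C/[C:9]([O:1][OH:4])=[CH:6]/c2ccco2)c1`. As drawn, from left to right, this step is a 1,4-shift of a hydrogen from the syn alkyl group of a carbonyl oxide to its end oxygen.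

Comparing the two sides, H6-O4 forms and H6-C6 breaks. The atoms lying between C6 and O4 in the chain are C9 and O1. C6-C9 rises to a double bond and C9-O1 drops to a single bond. The right side carries no formal charge, and it has a hydroperoxide group on C9. Both furan rings come through unchanged as drawn. The drawing gives no heights and no distances, and those are what a chemist planning around this step wants to see.

For the numbers, what follows is electronic energy at B3LYP-D3(BJ)/def2-SVP in the gas phase wherever nothing else is named, with each barrier counted from the minimum at the reactant end of the path. By bond order is meant the Wiberg bond order in the IAO basis, by charge the IAO charge. The path runs in one stage. The atom to watch is H6, with its distances to O4 and to C6. At 3% of the stretch of the path in which the bonds change the electronic energy at B3LYP-D3(BJ)/def2-SVP in the gas phase is 7.0 kcal/mol above the minimum at the reactant end of the path, with H6-O4 at 1.95 Å (bond order 0.06), H6-C6 at 1.12 Å (0.84).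

Where does the transition state lie? The transition state lies at 37% of the stretch of the path in which the bonds change. How far have the two bonds marked for change come there? The two forming and breaking bonds have made 46% of their change in bond order at the transition state, on average: by that measure (under 40% early, over 60% late) it is central; where it lies on the way, in per cent of the stretch, is another measure. How high is the climb? The climb comes out as a barrier of 18.9 kcal/mol in electronic energy above the minimum at the reactant end of the path at B3LYP-D3(BJ)/def2-SVP in the gas phase. Beside it stands a barrier of 18.8 kcal/mol in electronic energy above the minimum at the reactant end of the path at ωB97M-V/def2-TZVP//B3LYP-D3(BJ)/def2-SVP in the gas phase.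

The bonds to read now are H6-O4 and H6-C6, the pair that shares H6. At 37% of the stretch of the path in which the bonds change the electronic energy at B3LYP-D3(BJ)/def2-SVP in the gas phase is 18.9 kcal/mol above the minimum at the reactant end of the path, with H6-O4 at 1.34 Å (bond order 0.38), H6-C6 at 1.36 Å (0.48). The point at 37% of that stretch is not the path's end: its energy stands 34.9 kcal/mol above the minimum at the product end of the path. The step has a reaction energy in electronic energy between the minima at the two ends of the path at B3LYP-D3(BJ)/def2-SVP in the gas phase that comes to -16.0 kcal/mol.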